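In the reaction as drawn, `CCOC(=O)C[C:6]#[CH:5].C[BH:4]C>>CCOC(=O)C/[CH:6]=[CH:5]/[B:4](C)C`, C5 and C6 are the two carbons of the triple bond: C5 carries a hydrogen atom of its own, and C6 carries a methylene group that links it to the carbonyl carbon of an ethyl ester. The step drawn here, read from left to right, is a hydroboration of an alkyne by a free monomeric borane, boron and hydrogen adding to one side over four centres. The alkyne `[CH:5]#[C:6]CC(=O)OCC` is terminal, with one methylene group between the triple bond and the ester group. The borane `C[BH:4]C` is dimethylborane, in which B4 bears two methyl groups and the hydrogen H4. The product `CCOC(=O)C/[CH:6]=[CH:5]/[B:4](C)C` is an alkenylborane, a single molecule that holds all the atoms of both reactants. Two bonds form, the new bonds C5-B4 and C6-H4, and one breaks: B4-H4 is lost, as H4 passes from B4 to C6. C5-C6, triple in the alkyne, is drawn double in the product. Boron is attached at the carbon that bears the original alkyne hydrogen, and H4 at the carbon that bears the methylene group. On the C5-C6 double bond, B4 and the methylene group are drawn trans to each other, which places B4 and H4 cis.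

The comparison is of electronic energies in the gas phase; one set of geometries, optimised at B3LYP-D3(BJ)/def2-SVP, serves both levels; by reaction energy is meant the difference between the separate, relaxed molecules of the two sides. From M06-2X/def2-TZVP to ωB97M-V/def2-TZVP this step's reaction energy goes from -50.6 kcal/mol to -52.5 kcal/mol: the reaction energy shifts by -1.9 kcal/mol. Over 104 counted steps of this class, the shift has a median of -1.9 kcal/mol, eight of ten from -2.3 kcal/mol to -1.4 kcal/mol; this step, one of those counted, lies inside that span. On a further step of the class, the reaction energy at ωB97M-V/def2-TZVP is estimated as the one at M06-2X/def2-TZVP less 1.9 kcal/mol; the margin is 0.5 kcal/mol, that span's farthest reach from its median; the margin tells how well the one level can stand in for the other in this class, not how accurate either is. Worked on this step, -50.6 kcal/mol less 1.9 kcal/mol makes -52.5 kcal/mol: the value at ωB97M-V/def2-TZVP, to the tenth.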